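In `[CH:7]#[N+:8][O-:4].FC(F)(F)Oc1cccc([CH:9]=[O:2])c1>>FC(F)(F)Oc1cccc([C@@H:9]2[O:4][N:8]=[CH:7][O:2]2)c1` two bonds have to be made, C7-O2 and O4-C9, and a ring of five atoms closes. O2-C9 drops to a single bond, and C7-N8 is drawn triple on the left and double on the right.

The second reaction makes one swap. The hydrogen on C7 gives way to bromine, so the aldehyde `O=Cc1cccc(OC(F)(F)F)c1` now meets `[O-:4][N+:8]#[C:7]Br` and the ring ends up as `FC(F)(F)Oc1cccc([C@H:9]2[O:4][N:8]=[C:7](Br)[O:2]2)c1`, with bromine on C7. The new group stands directly on an atom that gains a bond. O4, the other end of the reacting chain, sits two bonds away from it, by way of N8. The aldehyde and its ring substituent stay exactly as they were.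

What does this swap do to the height of the barrier? Does it touch C7-O2 alone, or O4-C9 as well? And where does the step end up in each case?

For the energies that come next, here the level is ωB97M-V/def2-TZVP//B3LYP-D3(BJ)/def2-SVP in the gas phase, energies are told in electronic energy and a barrier is measured from the complex of the two partners, save where something else is named. On the swap itself, going from the hydrogen member to the bromo member lowers the barrier in electronic energy above the complex of the two partners at ωB97M-V/def2-TZVP//B3LYP-D3(BJ)/def2-SVP in the gas phase by 4.0 kcal/mol, from 21.0 kcal/mol to 17.0 kcal/mol.

Now to the two transition states, and for the bonds in them, bond orders are Wiberg bond orders in the IAO basis and charges are IAO charges, at B3LYP-D3(BJ)/def2-SVP. The place on the path comes up straight away: the transition state is early in both members. The bromine sits on C7. The bond to ask about now is C7-O2, then O4-C9 at the other end of the chain. How do these two stand against each other once bromine is on C7? C7-O2 and O4-C9 are about equally far along at the transition state of the bromo member. And set beside the hydrogen member, what has moved at the reacting atoms? Across the pair, the two members are about the same in the share of its change in bond order that C7-O2 has made, the share of its change in bond order that O4-C9 has made, the charge on C7, the charge on O4, the charge on O2 and the charge on C9, all at the transition state.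

The end of the path is the finished ring, with hydrogen or bromine on C7. Here the reaction energy in electronic energy between the minima at the two ends of the path at ωB97M-V/def2-TZVP//B3LYP-D3(BJ)/def2-SVP in the gas phase for the hydrogen member, -29.7 kcal/mol, is higher than that for the bromo member, -35.1 kcal/mol.

How much does the gap between the barriers hang on the method? The hydrogen member also has a barrier of 20.4 kcal/mol in electronic energy above the complex of the two partners at B3LYP-D3(BJ)/def2-SVP in the gas phase for the hydrogen member. The bromo member has a barrier of 16.7 kcal/mol in electronic energy above the complex of the two partners at B3LYP-D3(BJ)/def2-SVP in the gas phase for the bromo member.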